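The bonds to be made and broken are read by their atom labels from the reaction as drawn: `O=c1o[cH:9][cH:6][cH:4][c:5]1F.O=[N+]([O-])c1ccc([C:8]#[CH:7])cc1>>O=C1O[C@@H:9]2[CH:6]=[CH:4][C@@:5]1(F)[C:8](c1ccc([N+](=O)[O-])cc1)=[CH:7]2`. As drawn, from left to right, this step is a Diels-Alder reaction of a 2-pyrone with an alkyne. Two bonds form, C5-C8 and C9-C7, and none breaks. The pyrone `O=c1o[cH:9][cH:6][cH:4][c:5]1F` is a six-membered ring of five carbons and one oxygen: the ring oxygen links the carbonyl carbon to C9, and the chain C9, C6, C4, C5 closes back onto the carbonyl carbon. C5 carries fluorine, whereas C9, C6 and C4 each carry one hydrogen. The alkyne `O=[N+]([O-])c1ccc([C:8]#[CH:7])cc1` has its triple bond between C8 and C7: C7 carries hydrogen, and C8 carries a benzene ring with a nitro group para to the alkyne. C5-C8 joins the carbon bearing fluorine to the carbon bearing the aryl group, and C9-C7 joins the carbon bearing the ring oxygen to the carbon bearing hydrogen. In the pyrone chain, C4-C6 rises to a double bond, while C5-C4 and C6-C9 each drop to a single bond. C8-C7 drops to a double bond. In the product `O=C1O[C@@H:9]2[CH:6]=[CH:4][C@@:5]1(F)[C:8](c1ccc([N+](=O)[O-])cc1)=[CH:7]2`, C5 and C9 are the bridgeheads of a bicycle with three two-atom bridges: C4 and C6, C8 and C7, and the carbonyl carbon with the ring oxygen. As its zero a barrier has the separated molecules; the geometries are those optimised in the gas phase, and a solvent model enters by single-point energies on them; the barriers told here are electronic energies, all at B3LYP-D3(BJ)/def2-SVP. For this step a barrier of 13.7 kcal/mol in the gas phase stands beside one of 14.0 kcal/mol in a conductor-like polarizable continuum model of toluene; that makes a shift of +0.3 kcal/mol. With 389 steps of this class counted, the shifts centre on a median of +0.7 kcal/mol, with eight of ten inside +0.3 kcal/mol to +1.2 kcal/mol; this step is one of the counted; it lies at the lower edge of that span. Where a further step of this class comes in, add 0.7 kcal/mol to its barrier in the gas phase to estimate the one in the conductor-like model of toluene, the margin being 0.5 kcal/mol (so far does the span reach from its median); such a margin leaves the continuum model's own error aside; the margin of this class is larger than half of its median shift (0.5 kcal/mol against 0.7 kcal/mol): in eight of ten counted steps the barrier shifts the same way, by +0.3 kcal/mol at one end and +1.2 kcal/mol at the other. Worked through for this step, 13.7 kcal/mol plus 0.7 kcal/mol equals 14.4 kcal/mol, beside 14.0 kcal/mol computed in the conductor-like model of toluene, so that 0.4 kcal/mol lies between the two, inside the margin; the barrier in the gas phase, left as it is, lies 0.3 kcal/mol from the value computed in the conductor-like model of toluene: nearer than the rule's estimate.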